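The bonds to be made and broken are read from the labelled reaction `CC[C:1]#[N+:2][CH2-:7].CC(=O)O[CH:8]=[CH2:3]>>CC[C:1]1=[N:2][CH2:7][C@@H:8](OC(C)=O)[CH2:3]1`. The step drawn here, read from left to right, is a 1,3-dipolar cycloaddition of a nitrile ylide to an alkene. In the nitrile ylide, C1 carries an ethyl group and is triply bonded to N2, which bears the formal positive charge; C7, a methylene end bonded to N2, bears the formal negative charge. The alkene is vinyl acetate, in which C3 is the unsubstituted methylene end and C8 carries one hydrogen and the acetoxy group, attached through oxygen. The new bond C1-C3 joins the ethyl-bearing carbon of the ylide to the methylene end of the alkene, and the new bond C7-C8 joins the methylene end of the ylide to the acetoxy-bearing carbon. C3-C8 drops to a single bond, and no bond breaks outright. The product is a neutral five-membered cyclic imine whose ring runs C1, N2, C7, C8, C3; the carbon-nitrogen triple bond of the ylide is a double bond there. C8 is a stereocentre as drawn. The barriers told here are electronic energies, all at B3LYP-D3(BJ)/def2-SVP; a solvent model enters by single points alone, on the geometries optimised in the gas phase; each barrier stands above the separated molecules. For this step the calculation gives a barrier of 3.1 kcal/mol in the gas phase and of 4.3 kcal/mol in a conductor-like polarizable continuum model of acetonitrile: the change of medium shifts the barrier by +1.2 kcal/mol. Among the steps counted for the class, 166 in all, the shift of the barrier has +1.8 kcal/mol as its median and +0.8 kcal/mol to +2.7 kcal/mol as the span of eight in ten; this step, itself counted, lies within that span. When a further step of the class is taken up, the barrier in the conductor-like model of acetonitrile is estimated as the one in the gas phase plus 1.8 kcal/mol; the margin that goes with the estimate is 1.0 kcal/mol, the span's greatest distance from the median; the margin is as wide as the shift scatters in the class and says nothing of a model's accuracy; at 1.0 kcal/mol the margin is over half of the median's 1.8 kcal/mol: the rule says which way the barrier shifts rather than how far. On the present step 3.1 kcal/mol plus 1.8 kcal/mol comes out at 4.9 kcal/mol, while the conductor-like model of acetonitrile gives 4.3 kcal/mol, so that 0.6 kcal/mol lies between the two, inside the margin; the barrier in the gas phase, left as it is, lies 1.2 kcal/mol from the value computed in the conductor-like model of acetonitrile.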